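`CC(C)(C)[C:1](=[O:3])[N-:4][N+:2]#[C:8]c1ccccc1`

Which bonds between the labelled atoms, C8-O3 among them, have to be made or broken in `CC(C)(C)[C:1](=[O:3])[N-:4][N+:2]#[C:8]c1ccccc1>>CC(C)(C)[c:1]1[o:3][c:8](-c2ccccc2)[n:2][n:4]1`?

As drawn, from left to right, this step is a ring closure of an N-acyl nitrile imine to a 1,3,4-oxadiazole.

One new bond stands on the product side: C8-O3 forms. As drawn, the step loses no bond outright, and no atom leaves its partner.

What is the molecule on the left? It is an open chain that runs from O3 through C1, N4 and N2 to C8. O3 is double-bonded to C1, and C1 is bonded to N4. N4 bears a formal negative charge. N2 bears a formal positive charge and is triple-bonded to C8. The two ends of this chain, O3 and C8, are the atoms that become joined.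

What is the molecule on the right? It is a neutral molecule with no formal charges. Its new ring has five members: two carbons, two nitrogens and one oxygen. Within that ring, O3 stands between C1 and C8.

What becomes of the other bonds of the chain, with the ring written in alternating single and double bonds? C1-O3 drops to a single bond. N4-C1 rises to a double bond. C8-N2, triple on the left, is a double bond on the right.

What sits at the reacting atoms? None of the chain atoms bears a hydrogen. C1 carries a tert-butyl group, and C8 carries a phenyl group.

Electronic energies in the gas phase are used throughout; each reaction energy is taken between the reactant and the product, each at its lowest located minimum; one set of geometries, optimised at B3LYP-D3(BJ)/def2-SVP, serves both levels.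

This step's reaction energy reads -31.7 kcal/mol at B3LYP/def2-SVP and -32.6 kcal/mol at B3LYP-D3(BJ)/def2-SVP; the shift is -0.9 kcal/mol.

For this class (134 counted steps), the median shift is -0.9 kcal/mol, with eight of ten between -1.0 kcal/mol and -0.5 kcal/mol; this step, one of those counted, lies inside that span.

On a further step of the class, the estimate of the reaction energy at B3LYP-D3(BJ)/def2-SVP is the value at B3LYP/def2-SVP less 0.9 kcal/mol; 0.4 kcal/mol is the margin (how far that span reaches from its median); that margin is on the change of level alone.

On this step -31.7 kcal/mol less 0.9 kcal/mol gives -32.6 kcal/mol, which is the value computed at B3LYP-D3(BJ)/def2-SVP to the tenth. This step's reaction energy is better taken from ωB97M-V/def2-TZVP, which on the same geometries gives -42.2 kcal/mol.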